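Which atoms make up the ring in which the bonds change? The reaction as drawn is `[CH2:2]=[S+:8][O-:6].FC(F)(F)[C:1]#[CH:9]>>FC(F)(F)[C:1]1=[CH:9][O:6][S:8][CH2:2]1`. At the transition state the reacting atoms form a ring of five: C2, S8 and O6 from one partner, C1 and C9 from the other.

What does each partner bring to that ring? In `[CH2:2]=[S+:8][O-:6]` a methylene end, C2, is double-bonded to S8, which bears a formal positive charge and carries O6 with a formal negative charge. In `[CH:9]#[C:1]C(F)(F)F` C1 bears the trifluoromethyl group and is triple-bonded to C9, the terminal carbon with its hydrogen.

Which bonds form? Two bonds form: C2-C1 forms between the methylene carbon and the carbon bearing the trifluoromethyl group, and O6-C9 forms between the oxygen and the terminal carbon.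

What becomes of the bonds already there? C2-S8 drops to a single bond. C1-C9, triple in the alkyne, is double in the product. S8-O6 is single on both sides as drawn, and no bond breaks as drawn.

Which structure comes out? The product `FC(F)(F)[C:1]1=[CH:9][O:6][S:8][CH2:2]1` is a five-membered ring, read round as C1, C9, O6, S8, C2 and back to C1. The trifluoromethyl group stays on C1, beside C2, and the hydrogen stays on C9, beside O6. No atom of it bears a formal charge.

How high is the barrier that this ring closure has to pass? Energies are electronic, at B3LYP-D3(BJ)/def2-SVP; the barrier is counted from the complex of the two partners; each number in a solvent rests on single points at the gas-phase geometries and is set against the gas phase; 0.5 kcal/mol or less counts as about the same. For this step the calculation finds a barrier of 15.0 kcal/mol in the gas phase.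

The conductor-like model raises the barrier by 0.2 kcal/mol in acetonitrile and raises it by 0.1 kcal/mol in toluene: both count as about the same as in the gas phase.

SMD lowers the barrier by 0.6 kcal/mol in acetonitrile and lowers it by 0.5 kcal/mol in toluene: the second counts as about the same as in the gas phase.

Between the conductor-like model and SMD the barrier differs most for acetonitrile: by 0.8 kcal/mol, SMD's being the lower.

By charge is meant the IAO charge. The labelled atoms are C1 and C9 of the alkyne and C2, S8 and O6 of the other partner; at them C2-C1 and O6-C9 form, C2-S8 drops to a single bond, C1-C9 is double where it was triple, and S8-O6 is single as drawn on both sides. Signs aside, the labelled atoms bear 0.39 e less charge at the transition state than at the reactant end of the path. In every 100 steps computed alike whose labelled atoms bear over 0.10 e less charge, signs aside, at the transition state, acetonitrile in the conductor-like model lowers the barrier in 30, raises it in 35 and leaves it about the same in 35: this step belongs to the 35 with about the same barrier; in SMD acetonitrile lowers this step's barrier. A basis as small as def2-SVP describes oxidised sulfur poorly. This step's gas-phase barrier is better taken from ωB97M-V/def2-TZVP, which on the same geometries gives 22.2 kcal/mol.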